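The ring of atoms in which the bonds change can be picked out of the drawn reaction: `C1CC1[N+:4](=[CH2:6])[O-:8].CCN(C)[C:9]#[N:2]>>CCN(C)[C:9]1=[N:2][CH2:6][N:4](C2CC2)[O:8]1`. The step drawn here, read from left to right, is a 1,3-dipolar cycloaddition of a nitrone to a cyano group. At the saddle point the reacting atoms form a ring of five: C6, N4, O8, C9 and N2. The nitrone `[CH2:6]=[N+:4]([O-:8])C1CC1` supplies three of them. N4 carries a positive formal charge and a cyclopropyl group; it is double-bonded to the methylene carbon C6 and single-bonded to O8, which carries a negative formal charge. The partner `CCN(C)[C:9]#[N:2]` supplies the other two, joined by the triple bond N2-C9. C9 also bears an amino nitrogen with one ethyl and one methyl group, and N2 is the bare end of the triple bond. Two bonds form: C6-N2 joins the methylene carbon to the cyano nitrogen, and O8-C9 joins the oxygen to the cyano carbon. C6-N4 drops to a single bond, and N2-C9 drops from triple to double. The product's new five-membered ring is uncharged: C9 now bears O8, and N2 now bears C6. In this class two molecules meet at the saddle point; its barriers here are measured from the separated molecules, at B3LYP-D3(BJ)/def2-SVP, gas phase, on that level's own geometries and harmonic frequencies. Zero-point energy is what a molecule's vibrations keep at absolute zero; a barrier takes in its change from starting point to saddle point. For this step the calculation gives 9.2 kcal/mol in electronic energy and 10.9 kcal/mol with zero-point energy: its correction is +1.7 kcal/mol. 57 steps counted for the class: a median correction of +1.5 kcal/mol, four in five between +1.0 kcal/mol and +1.7 kcal/mol; this step's correction lies at the upper end of that range. The electronic barrier of a further step, raised by 1.5 kcal/mol, estimates the barrier with zero-point energy; the margin, 0.5 kcal/mol, was enough for at least four in five counted steps. Here: 9.2 kcal/mol plus 1.5 kcal/mol makes 10.7 kcal/mol, against 10.9 kcal/mol computed: 0.2 kcal/mol apart, inside the margin.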